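`CCC[C:10](=[O:9])[CH:5]=[C:7]=[O:3].C1C[C:4](=[O:2])C1`

A propyl group sits on C10, which also carries the carbonyl oxygen O9. C5 carries one hydrogen and joins C10 to the ketene carbon C7, which is doubled to O3. The other partner is a ketone whose carbons form a four-membered ring. C4 is its carbonyl carbon, doubled to O2 and flanked by two ring methylene groups.

What must change? The step as drawn is `CCC[C:10](=[O:9])[CH:5]=[C:7]=[O:3].C1C[C:4](=[O:2])C1>>CCC[C:10]1=[CH:5][C:7](=[O:3])[O:2][C:4]2(CCC2)[O:9]1`. As drawn, from left to right, this step is a [4+2] cycloaddition of an alpha-oxoketene with a carbonyl compound to a 1,3-dioxin-4-one. Two bonds form: O9-C4 and C7-O2. C10-C5 rises to a double bond, while O9-C10, C5-C7 and C4-O2 each drop to a single bond.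

What would one expect from the structures alone? The forecaster reasoned that the ketene carbon C7 would be strongly electrophilic and that O2 would be the nucleophilic end of its partner. It expected C7-O2 to change before O9-C4. The forecaster concluded that the path would run in two stages, the attack of O2 on C7 and then ring closure at C4. It judged that the transition state would be central, since only one of the two bonds would be advanced there. The forecaster thought that the ring would make C4 unusually willing to turn tetrahedral, and that the barrier should stay under that of an ordinary ketone.

For all that comes next, barriers are counted from the complex of the two partners; unless something else is named they are given in electronic energy, in the gas phase, at B3LYP-D3(BJ)/def2-SVP. Likewise, by bond order is meant the Wiberg bond order in the IAO basis.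

Where do O9-C4 and C7-O2 stand on the climb? 26% into the stretch of the path in which the bonds change, the electronic energy at B3LYP-D3(BJ)/def2-SVP in the gas phase stands at 7.4 kcal/mol above the complex of the two partners; O9-C4 is 2.37 Å long (bond order 0.08), C7-O2 is 2.12 Å long (0.18).

Where does the transition state lie? The transition state comes at 42% of the stretch of the path in which the bonds change. For its position, the blind forecast that the transition state would be central does not hold: judged by how far the bond changes have come at the transition state, 23% on average (under 40% early, over 60% late), the transition state is early; the per cent of the stretch says where it lies on the way, which is another measure.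

How high is the transition state? The calculation gives a 10.4 kcal/mol barrier in electronic energy above the complex of the two partners at ωB97M-V/def2-TZVP//B3LYP-D3(BJ)/def2-SVP in the gas phase. Beside that figure stands a 7.9 kcal/mol barrier in electronic energy above the complex of the two partners at B3LYP-D3(BJ)/def2-SVP in the gas phase. The blind forecast of 17.0 kcal/mol for the barrier in electronic energy above the complex of the two partners at B3LYP-D3(BJ)/def2-SVP in the gas phase came out 9.1 kcal/mol too high.

Do O9-C4 and C7-O2 change together or one after the other? C7-O2 is half changed at 59% of the stretch of the path in which the bonds change, and O9-C4 is half changed at 70% of that stretch. On the sequence, the blind forecast that C7-O2 would change before O9-C4 along the path has the numbers leaning in its favour: they put C7-O2 ahead, though not by enough on every measure for a firm call.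

And the shape of the path as a whole? The forecast that the path would run in two stages does not hold: the path runs in one stage.

Beyond the transition state, the bonds to look at are again O9-C4 and C7-O2. 73% into the stretch of the path in which the bonds change, the electronic energy at B3LYP-D3(BJ)/def2-SVP in the gas phase stands at 0.6 kcal/mol above the complex of the two partners; O9-C4 is 1.85 Å long (bond order 0.51), C7-O2 is 1.58 Å long (0.69). The point at 73% of that stretch is not the path's end: its energy stands 19.7 kcal/mol above the minimum at the product end of the path. The step comes with a reaction energy of -19.1 kcal/mol in electronic energy between the minima at the two ends of the path at B3LYP-D3(BJ)/def2-SVP in the gas phase.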